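Which bonds have to be made and which broken in `Cl[C:6]#[N+:9][O-:2].c1coc([CH:8]=[O:7])n1>>Cl[C:6]1=[N:9][O:2][C@H:8](c2ncco2)[O:7]1`, between which labelled atoms, and what stands at those atoms?

The step drawn here, read from left to right, is a 1,3-dipolar cycloaddition of a nitrile oxide to a carbonyl group.

Two bonds have to be made: C6-O7 forms and O2-C8 forms. None of the drawn bonds breaks outright: every atom that starts out joined to another stays joined to it, and what is lost is bond order. C6-N9 drops to a double bond, and O7-C8 drops to a single bond.

The nitrile oxide `[O-:2][N+:9]#[C:6]Cl` is the chain O2, N9, C6, with a chlorine on C6. C6 is triply bonded to N9; N9 carries the formal positive charge and O2 the formal negative charge. The carbonyl partner `[O:7]=[CH:8]c1ncco1` is an aldehyde: C8 carries O7 by a double bond, one hydrogen and an oxazole ring. That ring has five members, among them one ring oxygen and one ring nitrogen, and C8 is attached to the ring carbon that lies between those two heteroatoms. The oxazole ring takes part in none of the bond changes as drawn.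

The product `Cl[C:6]1=[N:9][O:2][C@H:8](c2ncco2)[O:7]1` holds one new ring of five members, made up of O2, N9, C6, O7 and C8. In it C6 bears the chlorine, a double bond to N9 and a single bond to O7, while C8 bears one hydrogen, the oxazole ring, O2 and O7 and is a stereocentre, drawn as one enantiomer. The formal charges on N9 and O2 are gone.

The geometries come from B3LYP-D3(BJ)/def2-SVP; the barriers, electronic energies in the gas phase, count from the separated molecules. This step's barrier is 6.6 kcal/mol at B3LYP-D3(BJ)/def2-SVP and 8.9 kcal/mol at B3LYP-D3(BJ)/def2-TZVP: it moves by +2.3 kcal/mol. The 47 steps of its class computed alike show +2.7 kcal/mol in the median for that change, eight of ten between +1.5 kcal/mol and +3.6 kcal/mol: this step lies inside that span. For a next step of this class computed alike: add the class's median to the barrier at B3LYP-D3(BJ)/def2-SVP and allow for 1.2 kcal/mol: in eight of ten or more of these steps the sum lay that near the barrier at B3LYP-D3(BJ)/def2-TZVP. For this step too the sum came within the allowance: 9.3 kcal/mol, 0.4 kcal/mol from its barrier at B3LYP-D3(BJ)/def2-TZVP; with nothing added the two barriers lie 2.3 kcal/mol apart; this step is one of the 47 steps counted.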